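In `CO[c:2]1[cH:6][cH:4]o[cH:7]1` a methoxy group sits on C2 of a five-membered ring; C7, next to C2, and C4 each carry one hydrogen and each are bonded to the ring oxygen, and C6 lies between C2 and C4. In `C[CH:9]=[O:8]` the carbonyl carbon C9 bears a methyl group and one hydrogen and is doubly bonded to O8. The product `CO[C:2]1=[CH:6][C@H:4]2O[C@@H:7]1[O:8][C@H:9]2C` shows what has to happen. C4-C9 forms and C7-O8 forms, so the ring oxygen becomes a bridge between C4 and C7. C6-C2 rises to a double bond that keeps the methoxy group on C2. C4-C6, C2-C7 and C9-O8 each drop to a single bond. At the saddle point the reacting atoms C4, C6, C2, C7, O8 and C9 form a ring of six atoms, and the approach is endo. The saddle point and the minima on both sides were optimised at B3LYP-D3(BJ)/def2-SVP; every other level named below is a single point on those structures. How high is the barrier of this step, what is its reaction energy, and how does each number depend on the level chosen? As a convention, what follows is electronic energy at B3LYP-D3(BJ)/def2-SVP in the gas phase wherever nothing else is named, with each barrier counted from the separated molecules. At the geometry's own level the calculation finds a 24.2 kcal/mol barrier in electronic energy above the separated molecules at B3LYP-D3(BJ)/def2-SVP in the gas phase. Reactants and product are separated by a reaction energy of 1.3 kcal/mol in electronic energy between the separate, relaxed molecules of the two sides at B3LYP-D3(BJ)/def2-SVP in the gas phase. With the basis set kept, the next level yields a 20.6 kcal/mol barrier in electronic energy above the separated molecules at PBE0-D3(BJ)/def2-SVP//B3LYP-D3(BJ)/def2-SVP in the gas phase. Against the starting level, in electronic energy in the gas phase, the change from B3LYP-D3(BJ)/def2-SVP to PBE0-D3(BJ)/def2-SVP//B3LYP-D3(BJ)/def2-SVP lowers the barrier, counted from the separated molecules, by 3.6 kcal/mol. The energy balance there is a reaction energy of -6.8 kcal/mol in electronic energy between the separate, relaxed molecules of the two sides at PBE0-D3(BJ)/def2-SVP//B3LYP-D3(BJ)/def2-SVP in the gas phase. Next come two single points that share a functional. One of them has a 25.9 kcal/mol barrier in electronic energy above the separated molecules at M06-2X/6-311+G(d,p)//B3LYP-D3(BJ)/def2-SVP in the gas phase, and in electronic energy in the gas phase, the change from B3LYP-D3(BJ)/def2-SVP to M06-2X/6-311+G(d,p)//B3LYP-D3(BJ)/def2-SVP raises the barrier, counted from the separated molecules, by 1.7 kcal/mol. It comes with a reaction energy of -3.0 kcal/mol in electronic energy between the separate, relaxed molecules of the two sides at M06-2X/6-311+G(d,p)//B3LYP-D3(BJ)/def2-SVP in the gas phase. The other has a 27.1 kcal/mol barrier in electronic energy above the separated molecules at M06-2X/def2-TZVP//B3LYP-D3(BJ)/def2-SVP in the gas phase, and in electronic energy in the gas phase, the change from B3LYP-D3(BJ)/def2-SVP to M06-2X/def2-TZVP//B3LYP-D3(BJ)/def2-SVP raises the barrier, counted from the separated molecules, by 2.8 kcal/mol. The remaining pair of single points gives a 27.1 kcal/mol barrier in electronic energy above the separated molecules at ωB97X-D/6-311+G(d,p)//B3LYP-D3(BJ)/def2-SVP in the gas phase and a 28.4 kcal/mol barrier in electronic energy above the separated molecules at ωB97X-D/def2-TZVP//B3LYP-D3(BJ)/def2-SVP in the gas phase. For the latter of these, in electronic energy in the gas phase, the change from B3LYP-D3(BJ)/def2-SVP to ωB97X-D/def2-TZVP//B3LYP-D3(BJ)/def2-SVP raises the barrier, counted from the separated molecules, by 4.2 kcal/mol.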